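`Cl[C:7]#[N+:1][O-:3].C1C[C:6](=[O:8])C1`

Chlorine sits on C7, the carbon of the nitrile oxide `[O-:3][N+:1]#[C:7]Cl`, whose other neighbour is N1, formally positive and bearing O3, formally negative. In cyclobutanone, `[O:8]=[C:6]1CCC1`, the carbonyl carbon C6 carries two ring methylene groups and the oxygen O8. As drawn, the step is `Cl[C:7]#[N+:1][O-:3].C1C[C:6](=[O:8])C1>>Cl[C:7]1=[N:1][O:3][C:6]2(CCC2)[O:8]1`. As drawn, from left to right, this step is a 1,3-dipolar cycloaddition of a nitrile oxide to a carbonyl group. Two bonds form: the new bond O3-C6 joins the oxide oxygen to the carbonyl carbon, and the new bond C7-O8 joins the carbonyl oxygen to the chlorine-bearing carbon. O8-C6 drops to a single bond. C7-N1, drawn triple in the reactant, is drawn double in the product, and the formal charges on N1 and O3 are gone from the drawing. The product holds a five-membered ring of C7, N1, O3, C6 and O8. C6 is its spiro centre, shared with the four-membered carbocycle. The geometries are those optimised in the gas phase, and a solvent model enters by single-point energies on them; the level is B3LYP-D3(BJ)/def2-SVP throughout, and the kind of energy is electronic; each barrier stands above the separated molecules. For this step the calculation gives a barrier of 8.4 kcal/mol in the gas phase and of 10.5 kcal/mol in a conductor-like polarizable continuum model of toluene, a shift of +2.1 kcal/mol with the change of medium. Across the 72 steps counted in this class, the shift of the barrier has +1.5 kcal/mol as its median and +1.2 kcal/mol to +1.9 kcal/mol as the span of eight in ten; this step is one of the counted; it lies above that span. Should a further step of the class come up, the estimate of the barrier in the conductor-like model of toluene is the value in the gas phase plus 1.5 kcal/mol, the margin being 0.4 kcal/mol, the span's greatest distance from the median; the margin speaks of the shift alone and leaves open whether the continuum model is right. For the step at hand, 8.4 kcal/mol plus 1.5 kcal/mol gives 9.9 kcal/mol, while the conductor-like model of toluene gives 10.5 kcal/mol; the gap, 0.6 kcal/mol, lies outside the margin; the barrier in the gas phase, left as it is, lies 2.1 kcal/mol from the value computed in the conductor-like model of toluene.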